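In `O=[C:1]([CH:2]=[N+:3]=[N-:8])[CH2:4]C1CCCC1>>[N:8]#[N:3].O=[C:1]=[CH:2][CH2:4]C1CCCC1`, the bonds to be made and broken are C4-C2, which forms, and C4-C1 and C2-N3, which break: what happens at the labelled atoms of this step, and what barrier does it carry?

As drawn, from left to right, this step is a Wolff rearrangement.

The reactant is one molecule, a diazo ketone. C1 is its carbonyl carbon: it holds the oxygen by a double bond and has two carbon neighbours, C2 and C4. C2 is the diazo carbon: it carries one hydrogen and a double bond to N3. N3 bears a formal positive charge and N8, the terminal nitrogen, a formal negative charge, with a double bond drawn between the two. C4 is a methylene carbon with two hydrogens, and its remaining bond goes to a saturated ring of five carbons, a cyclopentyl group. None of the bonds inside that ring changes.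

The methylene carbon C4 changes its partner from C1 to C2, and it keeps its two hydrogens and its ring. The order of the three-carbon chain changes with it: C1 stood between C2 and C4, and C2 now stands between C1 and C4.

Two molecules stand on the right. One is dinitrogen, with N3 and N8 joined by a triple bond and free of formal charge. The other is a ketene: C1-C2 rises to a double bond, so C1 now bears two double bonds, one to the oxygen and one to C2, while C2 holds its hydrogen and C4.

Both barriers are electronic energies in the gas phase, counted from the reactant at its lowest located minimum, on geometries from B3LYP-D3(BJ)/def2-SVP. At B3LYP-D3(BJ)/def2-SVP this step's barrier is 43.6 kcal/mol, at ωB97M-V/def2-TZVP 33.4 kcal/mol: a move by -10.2 kcal/mol. In its class, 101 steps computed alike, the same change comes to -10.2 kcal/mol in the median and to between -11.1 kcal/mol and -8.2 kcal/mol in eight of ten: this step lies inside that span. Add the class's median to a barrier at B3LYP-D3(BJ)/def2-SVP: in eight of ten or more of these steps the sum lay within 2.0 kcal/mol of the barrier at ωB97M-V/def2-TZVP; on a next step of the class allow for as much. On this step itself 43.6 kcal/mol with the median added gives 33.4 kcal/mol, 0.0 kcal/mol from the 33.4 kcal/mol at ωB97M-V/def2-TZVP: within that allowance; without the median added the miss is 10.2 kcal/mol; this step is one of the 101 steps counted.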